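A: Here is the step as drawn: `C[C:8](=[CH2:1])[CH2:6][S@:9](C)=[N:2]C(=O)c1ccccc1Cl>>C[C:8]([CH2:1][N:2](C(=O)c1ccccc1Cl)[S:9]C)=[CH2:6]`. S9 carries a methyl group, the methylene C6 and a double bond to N2. N2 carries a benzoyl group, and its ring has a chlorine on the carbon next to the one bearing the carbonyl.

B: And what is next to C6?

A: C6 is bonded to C8, which carries a methyl group and a double bond to the methylene C1.

B: Which bonds have to change to reach the right-hand structure?

A: C1-N2 forms and C6-S9 breaks. C8-C6 rises to a double bond, and C1-C8 and N2-S9 each drop to a single bond.

B: So the allyl unit comes away from sulfur at one end and is joined to nitrogen at the other?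

A: Yes. C6 is the carbon on sulfur at the start, and C1 is the carbon on nitrogen at the end. The methyl group on C8 stays where it is, and sulfur keeps its own methyl group and stays bonded to N2, which ends up with three substituents: C1, S9 and the carbonyl carbon.

A: The step drawn here, read from left to right, is a [2,3] rearrangement of an allyl sulfilimine to an N-allyl sulfenamide.

B: Where do the structures come from?

A: The saddle point and the minima on both sides were optimised at B3LYP-D3(BJ)/def2-SVP, and each other level here is a single point on those geometries.

B: Then two things are open. How far does the barrier differ from level to level, and how far does the reaction energy?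

A: The setting, unless another is named: electronic energy, B3LYP-D3(BJ)/def2-SVP, the gas phase, with a barrier measured from the reactant at its lowest located minimum.

B: Keep the functional and change the basis set. What happens to the barrier?

A: With B3LYP-D3(BJ)/def2-SVP as the reference, B3LYP-D3(BJ)/def2-TZVP//B3LYP-D3(BJ)/def2-SVP gives a barrier, counted from the reactant at its lowest located minimum, that is 4.7 kcal/mol higher, in electronic energy in the gas phase.

B: And with a different functional and its own basis set?

A: With B3LYP-D3(BJ)/def2-SVP as the reference, M06-2X/6-311+G(d,p)//B3LYP-D3(BJ)/def2-SVP gives a barrier, counted from the reactant at its lowest located minimum, that is 7.7 kcal/mol higher, in electronic energy in the gas phase.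

B: What about another functional on the basis set of the geometry?

A: With B3LYP-D3(BJ)/def2-SVP as the reference, PBE0-D3(BJ)/def2-SVP//B3LYP-D3(BJ)/def2-SVP gives a barrier, counted from the reactant at its lowest located minimum, that is 4.4 kcal/mol higher, in electronic energy in the gas phase.

B: Two levels remain, one functional on two basis sets.

A: With B3LYP-D3(BJ)/def2-SVP as the reference, ωB97X-D/def2-SVP//B3LYP-D3(BJ)/def2-SVP gives a barrier, counted from the reactant at its lowest located minimum, that is 7.2 kcal/mol higher, in electronic energy in the gas phase. With B3LYP-D3(BJ)/def2-SVP as the reference, ωB97X-D/def2-TZVP//B3LYP-D3(BJ)/def2-SVP gives a barrier, counted from the reactant at its lowest located minimum, that is 12.3 kcal/mol higher, in electronic energy in the gas phase.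

B: Those are the shifts. How high are the barriers themselves, in the same order?

A: Keeping the structures of the saddle point and of the minima on both sides as B3LYP-D3(BJ)/def2-SVP gave them, the barrier in electronic energy above the reactant at its lowest located minimum in the gas phase is 12.4 kcal/mol at B3LYP-D3(BJ)/def2-SVP, 17.1 kcal/mol at B3LYP-D3(BJ)/def2-TZVP, 20.1 kcal/mol at M06-2X/6-311+G(d,p), 16.8 kcal/mol at PBE0-D3(BJ)/def2-SVP, 19.6 kcal/mol at ωB97X-D/def2-SVP and 24.7 kcal/mol at ωB97X-D/def2-TZVP.

B: Now the two ends of the path. What energy separates the sulfilimine and the sulfenamide at the level of the geometry, and with its functional on the other basis set?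

A: The calculation gives a reaction energy of -29.6 kcal/mol at B3LYP-D3(BJ)/def2-SVP in the gas phase, in electronic energy, between the reactant and the product, each at its lowest located minimum. Next comes a reaction energy of -20.3 kcal/mol at B3LYP-D3(BJ)/def2-TZVP//B3LYP-D3(BJ)/def2-SVP in the gas phase, in electronic energy, between the reactant and the product, each at its lowest located minimum.

B: And at the two levels with other functionals, taken in the same order as the barriers?

A: The step carries a reaction energy of -26.6 kcal/mol at M06-2X/6-311+G(d,p)//B3LYP-D3(BJ)/def2-SVP in the gas phase, in electronic energy, between the reactant and the product, each at its lowest located minimum. Then there is a reaction energy of -28.2 kcal/mol at PBE0-D3(BJ)/def2-SVP//B3LYP-D3(BJ)/def2-SVP in the gas phase, in electronic energy, between the reactant and the product, each at its lowest located minimum.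

B: What remains for the last pair of levels?

A: Here the step has a reaction energy of -31.7 kcal/mol at ωB97X-D/def2-SVP//B3LYP-D3(BJ)/def2-SVP in the gas phase, in electronic energy, between the reactant and the product, each at its lowest located minimum. The final entry is a reaction energy of -22.1 kcal/mol at ωB97X-D/def2-TZVP//B3LYP-D3(BJ)/def2-SVP in the gas phase, in electronic energy, between the reactant and the product, each at its lowest located minimum.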